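In `c1cc([C@H:7]2[CH:1]=[CH:8][CH:6]=[CH:2]2)co1>>c1cc([C:7]2=[CH:1][CH:8]=[CH:6][CH2:2]2)co1`, C7 is the one ring carbon with four single bonds: it carries the hydrogen H7, a furan ring and the ring neighbours C1 and C2. The furan ring is joined to C7 through a carbon that has no bond to the furan oxygen. C1 and C2 each hold one hydrogen and a double bond, C1 to C8 and C2 to C6. The carbon ring has five members, and C8 and C6, joined by a single bond, complete it.

Where does H7 end up? On the product side it stands on C2, so C2 holds two hydrogens and C7 holds none. H7-C7 breaks and H7-C2 forms in this one step. The hydrogen passes between two carbons that are direct neighbours in the ring.

What becomes of the double bonds? C1-C8 drops to a single bond, and C6-C2 drops to a single bond. C7-C1 rises to a double bond, and C8-C6 rises to a double bond. The ring keeps two double bonds, in new places. The furan ring stays on C7, which is now a doubly bonded carbon, and none of the furan's own bonds change.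

What kind of product is this? It holds the same atoms as the reactant, so the two are isomers. C2 takes the part that C7 had: the one ring carbon with four single bonds.

How high is the saddle point that links these two structures?

Energies are electronic, at B3LYP-D3(BJ)/def2-SVP; the barrier is counted from the minimum at the reactant end of the path; each number in a solvent rests on single points at the gas-phase geometries and is set against the gas phase; 0.5 kcal/mol or less counts as about the same. For the shift of H7 from C7 to C2 the calculation finds a barrier of 22.2 kcal/mol in the gas phase.

With the conductor-like model, acetonitrile lowers the barrier by 0.8 kcal/mol; toluene lowers it by 0.4 kcal/mol: the second counts as about the same as in the gas phase. With SMD, acetonitrile lowers the barrier by 1.5 kcal/mol; toluene lowers it by 0.8 kcal/mol. For acetonitrile SMD leaves the barrier 0.7 kcal/mol below the conductor-like model's, the larger of the two gaps between the models.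

By charge is meant the IAO charge. The named atoms are the ring carbons C7, C1, C8, C6 and C2 and the hydrogen H7; at them H7-C7 breaks, H7-C2 forms, C7-C1 and C8-C6 rise to double bonds, and C1-C8 and C6-C2 drop to single bonds. At the transition state the named atoms bear 0.20 e more charge, signs aside, than at the reactant end of the path. Of every 100 steps computed alike whose named atoms bear over 0.10 e more charge, signs aside, at the transition state, acetonitrile in the conductor-like model lowers the barrier in 73, leaves it about the same in 20 and raises it in 7: this step is one of the 73 with the lower barrier; in SMD acetonitrile lowers this step's barrier.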